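`COC(=O)C[C:2]#[N+:7][S-:3].FC(F)(F)[N:6]=[CH2:1]`

Let us look at what sits on the reacting atoms. C2 carries a methylene group, and that methylene bears the ester group, so the ester stands one carbon away from C2. On its other side C2 is joined to N7, and N7 is joined to S3, the end of the chain. The formal charges are plus on N7 and minus on S3. In the second molecule N6 carries the trifluoromethyl group and is double-bonded to C1, a methylene end. Written out, the step is `COC(=O)C[C:2]#[N+:7][S-:3].FC(F)(F)[N:6]=[CH2:1]>>COC(=O)C[C:2]1=[N:7][S:3][N:6](C(F)(F)F)[CH2:1]1`.

Reading across the arrow, C2 meets C1 and S3 meets N6. Two new bonds are drawn, C2-C1 and S3-N6. C1-N6 drops to a single bond, and C2-N7 is drawn triple on the left and double on the right. Three atoms of the first molecule and two of the second make up a five-membered ring in the product.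

The step drawn here, read from left to right, is a 1,3-dipolar cycloaddition of a nitrile sulfide to an imine. This way round is one of two ways in which these two partners could add; calculation alone does not settle which way such partners take in an experiment.

How high is the barrier of this step? From which starting point do we count it? And what becomes of the number when we change the way the energy is evaluated? We need a convention before we can talk about any of that. Unless something else is named, an energy here is an electronic energy at ωB97M-V/def2-TZVP on geometries from B3LYP-D3(BJ)/def2-SVP in the gas phase and a barrier is counted from the separated molecules.

On that footing, the saddle point carries a barrier of 10.6 kcal/mol at ωB97M-V/def2-TZVP//B3LYP-D3(BJ)/def2-SVP in the gas phase, in electronic energy, above the separated molecules. The two molecules also form a complex, and a count can start there. That count gives a barrier of 17.1 kcal/mol at ωB97M-V/def2-TZVP//B3LYP-D3(BJ)/def2-SVP in the gas phase, in electronic energy, above the complex of the two partners.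

How far apart do the two zeros lie on the geometry's own level? Counted from the complex of the two partners the barrier in electronic energy at B3LYP-D3(BJ)/def2-SVP in the gas phase is 9.7 kcal/mol higher than counted from the separated molecules. Keep basis-set superposition in mind: with a double-zeta basis, partners that sit close use each other's basis functions, so the complex and the saddle point both come out a few kcal/mol too low relative to the separated molecules.

Now we keep the structures where they are and change only how their energy is evaluated. Level after level on the same structures (the saddle point and the minima on both sides, from B3LYP-D3(BJ)/def2-SVP), the barrier in electronic energy above the separated molecules in the gas phase reads 4.0 kcal/mol at B3LYP-D3(BJ)/def2-SVP, 5.2 kcal/mol at B3LYP-D3(BJ)/6-31G(d), 8.1 kcal/mol at B3LYP-D3(BJ)/def2-TZVP, 3.8 kcal/mol at PBE0-D3(BJ)/def2-SVP and 10.6 kcal/mol at ωB97M-V/def2-TZVP. We take the change of basis next: with B3LYP-D3(BJ)/def2-SVP as the reference, B3LYP-D3(BJ)/6-31G(d)//B3LYP-D3(BJ)/def2-SVP gives a barrier, counted from the separated molecules, that is 1.2 kcal/mol higher, in electronic energy in the gas phase, and with B3LYP-D3(BJ)/def2-SVP as the reference, B3LYP-D3(BJ)/def2-TZVP//B3LYP-D3(BJ)/def2-SVP gives a barrier, counted from the separated molecules, that is 4.1 kcal/mol higher, in electronic energy in the gas phase. Then we change the functional: with B3LYP-D3(BJ)/def2-SVP as the reference, PBE0-D3(BJ)/def2-SVP//B3LYP-D3(BJ)/def2-SVP moves the barrier, counted from the separated molecules, by no more than 0.2 kcal/mol, in electronic energy in the gas phase: the two values count as about the same.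

Last, we surround the molecules with a continuum. With one solvent, the barrier, counted from the separated molecules, rises by 4.0 kcal/mol on the way from the gas phase into a conductor-like polarizable continuum model of acetonitrile, at B3LYP-D3(BJ)/def2-SVP, in electronic energy, and the barrier, counted from the separated molecules, rises by 3.7 kcal/mol on the way from the gas phase into the SMD (solvation model based on density) continuum model of acetonitrile, at B3LYP-D3(BJ)/def2-SVP, in electronic energy. With the other, the barrier, counted from the separated molecules, rises by 2.2 kcal/mol on the way from the gas phase into a conductor-like polarizable continuum model of toluene, at B3LYP-D3(BJ)/def2-SVP, in electronic energy, and the barrier, counted from the separated molecules, rises by 2.4 kcal/mol on the way from the gas phase into the SMD (solvation model based on density) continuum model of toluene, at B3LYP-D3(BJ)/def2-SVP, in electronic energy.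

Where does the step lead? The step has a -25.9 kcal/mol reaction energy at B3LYP-D3(BJ)/def2-SVP in the gas phase, in electronic energy, between the minima at the two ends of the path. The path has a -36.5 kcal/mol reaction energy at ωB97M-V/def2-TZVP//B3LYP-D3(BJ)/def2-SVP in the gas phase, in electronic energy, between the minima at the two ends of the path.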